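What sits on the atoms that react? Take `Cl[C:2]#[N+:6][O-:3].c1csc([CH:4]=[O:8])c1>>Cl[C:2]1=[N:6][O:3][C@@H:4](c2cccs2)[O:8]1`. On the left, C2 carries a chlorine atom and is triple-bonded to N6, and N6 bears O3 with its negative charge. In the other reactant, C4 is the carbonyl carbon, with a hydrogen and a thiophene ring on it, and O8 is its oxygen. Comparing the two sides shows what has to happen: C2-O8 forms and O3-C4 forms, and these new bonds close a five-membered ring. C2-N6 is drawn double in the product, and O8-C4 drops to a single bond.

The step drawn here, read from left to right, is a 1,3-dipolar cycloaddition of a nitrile oxide to a carbonyl group.

A barrier is a barrier at some level, and a sceptic asks which one before accepting any figure. At the saddle point the reacting atoms form a ring of five atoms. That saddle point and the minima on both sides were optimised at B3LYP-D3(BJ)/def2-SVP, and each of the other levels named below is a single point on those geometries. Three questions stand open. How high is the barrier at the geometry's own level? What do the single points give for this same saddle point? How far does each stand from the figure of the optimisation?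

For all that comes next, the level is B3LYP-D3(BJ)/def2-SVP in the gas phase, the energies are given in electronic energy and a barrier is counted from the separated molecules, unless something else is named.

The calculation starts from an 8.5 kcal/mol barrier at B3LYP-D3(BJ)/def2-SVP in the gas phase, in electronic energy, above the separated molecules. The first single point returns a 12.2 kcal/mol barrier at B3LYP/6-31G(d)//B3LYP-D3(BJ)/def2-SVP in the gas phase, in electronic energy, above the separated molecules. Then comes a 10.7 kcal/mol barrier at PBE0-D3(BJ)/def2-TZVP//B3LYP-D3(BJ)/def2-SVP in the gas phase, in electronic energy, above the separated molecules. The last single point brings a 15.1 kcal/mol barrier at M06-2X/def2-TZVP//B3LYP-D3(BJ)/def2-SVP in the gas phase, in electronic energy, above the separated molecules.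

What of the two ends of the step, the separate reactants and the product? The optimisation's own level assigns the step a -33.7 kcal/mol reaction energy at B3LYP-D3(BJ)/def2-SVP in the gas phase, in electronic energy, between the separate, relaxed molecules of the two sides. Next stands a -34.1 kcal/mol reaction energy at B3LYP/6-31G(d)//B3LYP-D3(BJ)/def2-SVP in the gas phase, in electronic energy, between the separate, relaxed molecules of the two sides. The third entry is a -38.8 kcal/mol reaction energy at PBE0-D3(BJ)/def2-TZVP//B3LYP-D3(BJ)/def2-SVP in the gas phase, in electronic energy, between the separate, relaxed molecules of the two sides. The fourth is a -40.5 kcal/mol reaction energy at M06-2X/def2-TZVP//B3LYP-D3(BJ)/def2-SVP in the gas phase, in electronic energy, between the separate, relaxed molecules of the two sides.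

Now back to the saddle point, and to the distance of each single point from the optimisation's figure. For the first of them, set against B3LYP-D3(BJ)/def2-SVP, B3LYP/6-31G(d)//B3LYP-D3(BJ)/def2-SVP raises the barrier, counted from the separated molecules, by 3.7 kcal/mol; both barriers are in electronic energy in the gas phase. Turning to the next, set against B3LYP-D3(BJ)/def2-SVP, PBE0-D3(BJ)/def2-TZVP//B3LYP-D3(BJ)/def2-SVP raises the barrier, counted from the separated molecules, by 2.2 kcal/mol; both barriers are in electronic energy in the gas phase. And for the last, set against B3LYP-D3(BJ)/def2-SVP, M06-2X/def2-TZVP//B3LYP-D3(BJ)/def2-SVP raises the barrier, counted from the separated molecules, by 6.6 kcal/mol; both barriers are in electronic energy in the gas phase.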